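Which bonds change in the step `[F:9][C:4][F:7].Fc1ccc([C:5]#[C:3]c2ccccc2)cc1>>Fc1ccc([C:5]2=[C:3](c3ccccc3)[C@@:4]2([F:9])[F:7])cc1`, and how high is its barrier? C4-C5 and C4-C3 are the two bonds to be made, and C5-C3, a triple bond in the reactant, is a double bond in the product. As drawn, from left to right, this step is an addition of a singlet carbene to an alkyne (a cyclopropene forms).

The carbene is difluorocarbene, `[F:9][C:4][F:7]`. Its carbon, C4, has two single bonds, one to F9 and one to F7, and carries nothing else. It is drawn neutral, with no formal charge. The alkyne is `Fc1ccc([C:5]#[C:3]c2ccccc2)cc1`, and C5 and C3 are its two alkyne carbons. Neither of them bears a hydrogen: each has one aryl group and the triple bond to its neighbour. C5 carries a para-fluorophenyl group and C3 carries an unsubstituted phenyl group, which makes the two ends of the alkyne different as drawn. The ring fluorine stands on a ring carbon para to the alkyne and is no reacting atom. No bond breaks as drawn, and the atoms of both molecules all stay in one product, with nothing lost. Both new bonds start from the one atom C4, and each alkyne carbon takes one of them. The product `Fc1ccc([C:5]2=[C:3](c3ccccc3)[C:4]2([F:9])[F:7])cc1` has a new three-membered ring made of C3, C4 and C5. In that ring C4 is the saturated carbon, bearing F9 and F7, while C5 and C3 are the two carbons of the ring double bond and keep their para-fluorophenyl and phenyl groups.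

Electronic energies in the gas phase, barriers from the complex of the two partners; both levels on geometries from B3LYP-D3(BJ)/def2-SVP. From the separated molecules this step's barrier at B3LYP-D3(BJ)/def2-SVP reads 0.5 kcal/mol; they first bind to a complex 5.1 kcal/mol below them, and from that complex the barriers here are counted. Keep basis-set superposition in mind: with a double-zeta basis, partners that sit close use each other's basis functions, so the complex and the saddle point both come out a few kcal/mol too low relative to the separated molecules. At B3LYP-D3(BJ)/def2-SVP this step's barrier is 5.6 kcal/mol, at ωB97M-V/def2-TZVP 9.1 kcal/mol: a move by +3.5 kcal/mol. Over 111 steps of the class, computed alike, that change has a median of +3.5 kcal/mol; its middle eight tenths run from +2.4 kcal/mol to +5.5 kcal/mol: this step lies inside that span. The barrier at B3LYP-D3(BJ)/def2-SVP with the class's median added came within 2.0 kcal/mol of the barrier at ωB97M-V/def2-TZVP in eight of ten or more of these steps: allow for as much on a next step of the class. For this step too the sum came within the allowance: 9.1 kcal/mol, 0.0 kcal/mol from its barrier at ωB97M-V/def2-TZVP; taken as it is, the barrier at B3LYP-D3(BJ)/def2-SVP misses that at ωB97M-V/def2-TZVP by 3.5 kcal/mol; this step is one of the 111 steps counted.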